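The reaction as drawn is `C/[C:2]([C:5](=[O:3])[NH:1]C)=[C:7](/C)N>>C[C:2](=[C:5]=[O:3])[C:7](C)(N)[NH:1]C`. C5 carries the carbonyl oxygen O3 and the nitrogen N1, which in turn bears a methyl group and a hydrogen. The neighbouring C2 carries a methyl group and is double-bonded to C7, and C7 holds a methyl group of its own and an amino group. Comparing the two sides, N1-C7 forms, N1-C5 breaks, C2-C7 drops to a single bond and C5-C2 rises to a double bond. The methylamino group thus moves from C5 to C7, two carbons that are both bonded to C2, and C5 ends with double bonds to C2 and O3. In the product C7 bears two nitrogens, N1 and that of the amino group. At the saddle point N1, C5, C2 and C7 form a ring of four atoms, and C5-O3 lies outside it.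

The saddle point and the minima on both sides were optimised at B3LYP-D3(BJ)/def2-SVP, and every other level is a single point on those structures. Those single points are B3LYP/def2-SVP, M06-2X/def2-TZVP and ωB97M-V/def2-TZVP, taken in that order. What does this passage of N1 cost at the level of the optimisation? What do the three single points give for the same saddle point, and how far does each stand from that figure? The structures alone leave these questions open. Energies are given in electronic energy at B3LYP-D3(BJ)/def2-SVP in the gas phase, unless something else is named, and a barrier is counted from the minimum at the reactant end of the path.

For the passage of N1 from C5 to C7, the calculation finds a barrier of 43.4 kcal/mol in electronic energy above the minimum at the reactant end of the path at B3LYP-D3(BJ)/def2-SVP in the gas phase. The opening single point gives a barrier of 44.1 kcal/mol in electronic energy above the minimum at the reactant end of the path at B3LYP/def2-SVP//B3LYP-D3(BJ)/def2-SVP in the gas phase. The second single point yields a barrier of 45.4 kcal/mol in electronic energy above the minimum at the reactant end of the path at M06-2X/def2-TZVP//B3LYP-D3(BJ)/def2-SVP in the gas phase. The third comes to a barrier of 43.6 kcal/mol in electronic energy above the minimum at the reactant end of the path at ωB97M-V/def2-TZVP//B3LYP-D3(BJ)/def2-SVP in the gas phase.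

What separates the two minima at the same four levels? Between reactant and product, the computed figure is a reaction energy of 31.7 kcal/mol in electronic energy between the minima at the two ends of the path at B3LYP-D3(BJ)/def2-SVP in the gas phase. The opening single point gives a reaction energy of 33.3 kcal/mol in electronic energy between the minima at the two ends of the path at B3LYP/def2-SVP//B3LYP-D3(BJ)/def2-SVP in the gas phase. The second has a reaction energy of 27.6 kcal/mol in electronic energy between the minima at the two ends of the path at M06-2X/def2-TZVP//B3LYP-D3(BJ)/def2-SVP in the gas phase. The third has a reaction energy of 27.0 kcal/mol in electronic energy between the minima at the two ends of the path at ωB97M-V/def2-TZVP//B3LYP-D3(BJ)/def2-SVP in the gas phase.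

A comparison of this kind shows how far one number differs from level to level for one fixed set of structures; which level stands nearest the truth is a separate matter and stays open. The opening single point differs from the level of the optimisation in the dispersion term alone. At B3LYP-D3(BJ)/def2-SVP, in electronic energy, the D3(BJ) dispersion term moves the barrier, counted from the minimum at the reactant end of the path, by 0.8 kcal/mol, which counts as about the same. For the second single point, set against B3LYP-D3(BJ)/def2-SVP, M06-2X/def2-TZVP//B3LYP-D3(BJ)/def2-SVP raises the barrier, counted from the minimum at the reactant end of the path, by 2.0 kcal/mol, both in electronic energy in the gas phase. For the third, set against B3LYP-D3(BJ)/def2-SVP, ωB97M-V/def2-TZVP//B3LYP-D3(BJ)/def2-SVP moves the barrier, counted from the minimum at the reactant end of the path, by 0.2 kcal/mol, which counts as about the same, both in electronic energy in the gas phase.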